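Let us put the step on the board as drawn: `C(O[C@H:9]1[C@H:8]([O:7][C:2](=[O:4])C)[C@@]([C@](C)(CCC2=C(C(OC2)=O)O)[C@@H]2[C@]1(C)C(C)=CCC2)(O)C)(=O)c1cnccc1>>[OH:4][C:2](C)=[O:7].C[C@]1(O)[CH:8]=[C:9]([C@@]2(C)C(C)=CCC[C@@H]2[C@@]1(C)CCC1=C(O)C(OC1)=O)OC(c1cnccc1)=O`. The reaction is a loss of acetic acid from an acetate.

Seeing only these structures the forecaster pictured a cyclic transition state in which O4 would reach over and take H9 from C9. The forecaster reasoned that the acetate on C8 and H9 on C9 would lie on the same ring face. It reasoned that the syn arrangement would need no ring flip. The forecaster expected the O7-C8 bond to stretch well ahead of the proton transfer. It thought that C8 would take on cationic character and that the acetate would take on anionic character. A secondary centre at C8 should help. The forecaster argued that the neighbours of C8 would be poor at supporting positive charge. It reasoned that the tertiary carbinol carbon and the acyloxy-bearing C9 would both withdraw electrons. The nicotinoyl ester group should make H9 somewhat more acidic and should give a conjugated enol ester product. The forecaster judged that these effects would roughly cancel. It reasoned that a small entropic gain should put the free energy barrier a little below the electronic one. For the geometry the forecaster expected O7-C8 to be largely broken. It expected C9-H9 to be substantially stretched.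

Now we turn to the calculation. The origin of coordinates and energies is a neural network potential, OrbMol v2. The potential mimics ωB97M-V with def2-TZVPD. Each electronic energy holds a correction from a small network trained on similar steps at the potential's target DFT level. Gas-phase free energy (298 K, 1 atm, low modes treated after Grimme) is meant, counted from the minimum on the reactant side. For the whole step we have a -11.5 kcal/mol reaction energy, between the minima at either end, with the products together as one complex. The climb to the saddle point comes out as a 37.0 kcal/mol barrier. The blind guess of 44.0 kcal/mol for the barrier turned out 7.0 kcal/mol too high. One initial conformer stands behind the barrier.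

Next we look at the reacting atoms, one group at a time. The Wiberg bond orders stem from GFN2-xTB. In the reactant C2 is double-bonded to O4 and single-bonded to O7, and in the acetic acid the drawing swaps the two. Around C2 we read a bond order of 1.41 for C2-O4 at the transition state and a bond order of 1.46 for C2-O7. C8 and C9 are singly bonded in the reactant and doubly bonded in the product. On the ring side we read a bond order of 1.35 for C8-C9 at the transition state.

Now the bond that breaks at C8. Here we write down a bond order of 0.26 for O7-C8. Beside it we put an O7-C8 distance of 1.45 Å at the reactant end and an O7-C8 distance of 2.09 Å in the transition structure. The guess of 2.10 Å for O7-C8 ended up 0.01 Å too long.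

That leaves the hydrogen. In the reactant H9 is bonded to C9, and in the acetic acid it is bonded to O4. On the oxygen side we have a bond order of 0.36 for O4-H9 at the saddle point. We note an O4-H9 separation of 1.32 Å at the saddle point next to an O4-H9 distance of 0.98 Å at the end of the path. On the carbon side we have a bond order of 0.44 for C9-H9 in the transition state. There we note C9-H9 at 1.08 Å in the path's first minimum next to a C9-H9 distance of 1.31 Å at the saddle. The guess of 1.30 Å for C9-H9 came out 0.01 Å too short. Not drawn is a hydrogen bond at all three points, from a hydroxyl hydrogen to O7. A hydrogen bond that is not drawn joins the former H9 to a carbonyl oxygen at the end. Thermal terms stem from the potential without the correction.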